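The forecaster had the drawn structures, the list of bonds that change, and the level and medium. It had no number from the calculation. The reactant is `CCO[C@@H](C)C=O`, written with labels as `CC[O:6][C@H:1](C=O)[CH3:3]`. C1 carries the hydrogen H1, the methyl carbon C3, the ethoxy oxygen O6 and a formyl group. The products are `CC[O+]=C=C[O-]` and methane, `C`.

What has to happen can be read from the drawing. C1-H1 breaks, C1-C3 breaks, and C3-H1 forms. H1 and C3 both leave the same carbon, and the three reacting atoms make a ring of three.

How high should the barrier be? The forecaster reasoned that two strong bonds to one carbon would have to be given up. It thought that the carbon left behind would be divalent, supported by the lone pair of O6 on one side and by the formyl group on the other. The forecaster expected a very high barrier, brought down somewhat by this support.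

Where on the path should the saddle point lie? The forecaster reasoned that the support would appear only once C1 had almost lost both partners. It therefore expected a late transition state. The forecaster pictured C1-C3 as strongly stretched, and it pictured H1 as held between the two carbons with C1-H1 clearly elongated.

Now the geometry from the calculation. The reactant end of the path has a C1-C3 distance of 1.53 Å at the reactant end of the path and a C1-H1 distance of 1.12 Å. The saddle point shows lengths of 1.30 Å for C3-H1 and 1.27 Å for C1-H1 and 2.21 Å for C1-C3 at the transition state. It has a single imaginary frequency of 749i cm-1, and the path runs in one stage.

How far have the bonds changed there? A convention is needed for this: charges are IAO charges and bond orders are Wiberg bond orders in the IAO basis, at B3LYP-D3(BJ)/def2-SVP. The calculation gives C1-C3 with a bond order of 0.40 at the transition state, C1-H1 with a bond order of 0.49 and C3-H1 with a bond order of 0.44. Measured as progress, on average the three forming and breaking bonds stand at 50% of their change in bond order. The oxygen takes part too, and the calculation finds O6-C1 with a bond order of 1.19.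

What does the climb cost? For the energies, barriers are counted from the minimum at the reactant end of the path; unless something else is named they are given in electronic energy, in the gas phase, at ωB97M-V/def2-TZVP//B3LYP-D3(BJ)/def2-SVP. The calculation gives a barrier of 79.7 kcal/mol in electronic energy above the minimum at the reactant end of the path at ωB97M-V/def2-TZVP//B3LYP-D3(BJ)/def2-SVP in the gas phase. For the whole step it gives a reaction energy of 61.0 kcal/mol in electronic energy between the minima at the two ends of the path at ωB97M-V/def2-TZVP//B3LYP-D3(BJ)/def2-SVP in the gas phase.

The guesses can now be taken one by one. On the height, the blind forecast of 75.0 kcal/mol for the barrier in electronic energy above the minimum at the reactant end of the path at ωB97M-V/def2-TZVP//B3LYP-D3(BJ)/def2-SVP in the gas phase came out 4.7 kcal/mol too low. On the hydrogen's old bond, the blind forecast of 1.40 Å for C1-H1 at the transition state came out 0.13 Å too long, which counts as a hit. On the bond to the methyl carbon, the forecast of 2.15 Å for C1-C3 came out 0.06 Å too short, which counts as a hit. On the place of the saddle point along the path, the blind forecast that the transition state would be late does not hold: this is a central transition state.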